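The forecaster in this case saw the structures, the bonds that change, the level and the medium, and it saw no number of the calculation. Nothing computed was available to it: no energy, no length, no charge. The reaction as drawn is `C1CC[CH:9]=[N+:6]([O-:4])C1.COC[C:2]#[C:3]C>>COC[C:2]1=[C:3](C)[C@H:9]2CCCC[N:6]2[O:4]1`. The step drawn here, read from left to right, is a 1,3-dipolar cycloaddition of a nitrone to an alkyne. Partner A is `[O-:4][N+:6]1=[CH:9]CCCC1`, which bears O4, N6 and C9, and partner B is `C[C:3]#[C:2]COC`, which bears C2 and C3.

Partner A is a six-membered ring in which N6 carries a formal positive charge, O4 carries a formal negative charge, and C9 is joined to N6 by a double bond. Partner B has a triple bond between C2 and C3, with a methyl group on C3 and a methoxymethyl group on C2. Two bonds form, C9-C3 and O4-C2. A new five-membered ring closes through O4, N6, C9, C3 and C2, and it shares the C9-N6 edge with the original six-membered ring. C9-N6 drops to a single bond, and C3-C2 is drawn as a double bond in the product. Three questions stay open from the drawing alone: how high is the barrier, how long are the two forming bonds at the transition state, and how far along the path does that state lie?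

The forecaster reasoned that an alkyne with two alkyl-type groups would have neither end strongly polarized. The forecaster inferred a figure for the barrier from that lack of electronic bias and from C9 standing in a ring. The forecaster pictured an early transition state with both forming bonds still long. The forecaster expected the carbon-oxygen distance to exceed the carbon-carbon distance somewhat.

From here on the account rests on the calculation, and unless the sentence names something else, read every energy as electronic energy at ωB97M-V/def2-TZVP on geometries from B3LYP-D3(BJ)/def2-SVP in the gas phase and every barrier as measured from the separated molecules. The separated molecules come first, through their frontier orbitals. For partner A the calculation locates the HOMO of partner A at -5.6 eV at B3LYP-D3(BJ)/def2-SVP and the LUMO of partner A at -0.4 eV at B3LYP-D3(BJ)/def2-SVP. Partner B has the HOMO of partner B at -7.0 eV at B3LYP-D3(BJ)/def2-SVP and the LUMO of partner B at 0.8 eV at B3LYP-D3(BJ)/def2-SVP. The gap from the HOMO of partner A to the LUMO of partner B at B3LYP-D3(BJ)/def2-SVP, 6.5 eV, and the gap from the HOMO of partner B to the LUMO of partner A at B3LYP-D3(BJ)/def2-SVP, 6.5 eV, are about the same.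

Next comes the cost of deforming each partner into its shape at the transition state, set against the attraction between the two. The 11.6 kcal/mol of electronic energy to distort partner A, the 11.5 kcal/mol of electronic energy to distort partner B and the electronic interaction energy of -17.9 kcal/mol between them add up to the barrier of 5.2 kcal/mol in electronic energy above the separated molecules at B3LYP-D3(BJ)/def2-SVP in the gas phase. The surrounding medium enters at this point. The barrier, counted from the separated molecules, rises by 3.1 kcal/mol on the way from the gas phase into the SMD (solvation model based on density) continuum model of toluene, at B3LYP-D3(BJ)/def2-SVP, in electronic energy. In the same comparison, the barrier, counted from the separated molecules, rises by 4.2 kcal/mol on the way from the gas phase into the SMD (solvation model based on density) continuum model of acetonitrile, at B3LYP-D3(BJ)/def2-SVP, in electronic energy. Over the step as a whole, the calculation arrives at a reaction energy of -49.5 kcal/mol in electronic energy between the separate, relaxed molecules of the two sides at ωB97M-V/def2-TZVP//B3LYP-D3(BJ)/def2-SVP in the gas phase.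

Now the barrier itself, across the functionals. On the geometries optimised at B3LYP-D3(BJ)/def2-SVP, the saddle point's and those of the minima on both sides, the barrier in electronic energy above the separated molecules in the gas phase comes to 5.2 kcal/mol at B3LYP-D3(BJ)/def2-SVP, 4.9 kcal/mol at B3LYP-D3(BJ)/6-31G(d), 7.2 kcal/mol at M06-2X/6-31G(d), 7.7 kcal/mol at ωB97X-D/def2-SVP and 10.1 kcal/mol at ωB97M-V/def2-TZVP. The blind forecast of 15.0 kcal/mol for the barrier in electronic energy above the separated molecules at ωB97M-V/def2-TZVP//B3LYP-D3(BJ)/def2-SVP in the gas phase lies 4.9 kcal/mol over the calculated value.

Geometry comes next, beginning with the new carbon-carbon bond. Its yardstick is a C9-C3 distance of 1.53 Å at the product end of the path. The optimised structure of interest has a C9-C3 distance of 2.21 Å at the transition state. The forecast of 2.20 Å for C9-C3 is 0.01 Å shorter than the calculated value and counts as a hit.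

The carbon-oxygen bond gets the same treatment. O4 and C2 finish at an O4-C2 distance of 1.38 Å at the product end of the path. Their separation on the way there is an O4-C2 distance of 2.11 Å at the transition state. The forecast of 2.30 Å for O4-C2 is 0.19 Å longer than the calculated value. The forecaster's expectation that the carbon-oxygen distance would exceed the carbon-carbon distance does not hold.

The electronic description of the same structure remains. The charges are IAO charges and the bond orders are of Wiberg's kind, in the IAO basis, at B3LYP-D3(BJ)/def2-SVP. Between the partners, partner A has given up 0.04 e of charge at the transition state, and partner B has taken up 0.04 e of charge at the transition state. The two new connections stand at C9-C3 with a bond order of 0.33 at the transition state and O4-C2 with a bond order of 0.30. Among the bonds already present, the calculation shows C9-N6 with a bond order of 1.37, C3-C2 with a bond order of 2.42 and O4-N6 with a bond order of 1.21.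

How far along the path does this structure lie? C9-C3 has made 33% of its change in bond order, and O4-C2 has made 29% of its change in bond order. The two forming bonds have made 31% of their change in bond order on average. The blind forecast that the transition state would be early holds: the transition state is early.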